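Which bonds have to be made and which broken between the labelled atoms of `Clc1ccc([CH:1]=[N+:2]=[N-:3])cc1.FC(F)[C:4]#[CH:9]>>FC(F)[C:4]1=[CH:9][C@@H:1](c2ccc(Cl)cc2)[N:2]=[N:3]1`?

As drawn, from left to right, this step is a 1,3-dipolar cycloaddition of a diazo compound to an alkyne.

Two bonds form, C1-C9 and N3-C4, and no bond breaks as drawn. C1-N2 drops to a single bond, and the triple bond C4-C9 becomes a double bond.

What sits at these atoms in the two molecules? On the left stands the diazo compound. Its carbon C1 carries one hydrogen and a benzene ring with a chlorine para to C1. C1 is joined to the middle nitrogen N2, which has a formal positive charge, and N2 is joined to the end nitrogen N3, which has a formal negative charge. On the right stands the alkyne. Its end carbon C9 carries one hydrogen, and its inner carbon C4 carries the difluoromethyl group, a carbon with two fluorines and one hydrogen.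

Which end of the diazo unit meets which end of the alkyne? The carbon end, C1, is joined to the hydrogen-bearing alkyne carbon C9, and the nitrogen end, N3, to C4, the carbon with the difluoromethyl group.

What does the product look like? A ring of five atoms closes, running C1, N2, N3, C4, C9 and back to C1, and it carries no formal charges. C1 is now a stereocentre with four different neighbours: hydrogen, the chlorophenyl ring, N2 and C9. One enantiomer is drawn.

The level is B3LYP-D3(BJ)/def2-SVP throughout, and the kind of energy is electronic; the geometries are those optimised in the gas phase, and a solvent model enters by single-point energies on them; a barrier is counted from the separated molecules.

For this step a barrier of 9.7 kcal/mol in the gas phase stands beside one of 10.2 kcal/mol in a conductor-like polarizable continuum model of toluene, a shift of +0.5 kcal/mol with the change of medium.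

Among the steps counted for the class, 739 in all, a median shift of +1.0 kcal/mol is found, and a span of +0.1 kcal/mol to +1.7 kcal/mol for eight of ten; this step, itself counted, lies within that span.

If a further step of this class is in question, the class's rule gives that step's barrier in the conductor-like model of toluene as the one in the gas phase plus 1.0 kcal/mol, the margin being 0.9 kcal/mol, the span's greatest distance from the median; no error of a continuum model is in that margin, only the spread of the shift; the margin of this class is larger than half of its median shift (0.9 kcal/mol against 1.0 kcal/mol): in eight of ten counted steps the barrier shifts the same way, by +0.1 kcal/mol at one end and +1.7 kcal/mol at the other, so the class gives the direction and not the size.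

With this step's own numbers the rule reads 9.7 kcal/mol plus 1.0 kcal/mol, or 10.7 kcal/mol; computed in the conductor-like model of toluene, the barrier is 10.2 kcal/mol, and that leaves 0.5 kcal/mol, inside the margin; the barrier in the gas phase, left as it is, lies just as far from the value computed in the conductor-like model of toluene, 0.5 kcal/mol.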